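`CC(=O)[C@H:6]1[CH:9]=[CH:3][CH2:5][O:2][S@:4]1=O`

An acetyl group sits on C6, next to the sulfur atom S4, in the step as drawn: `CC(=O)[C@H:6]1[CH:9]=[CH:3][CH2:5][O:2][S@:4]1=O>>CC(=O)/[CH:6]=[CH:9]\[CH:3]=[CH2:5].O=[S:4]=[O:2]`. The step drawn here, read from left to right, is a retro-hetero-Diels-Alder loss of sulfur dioxide from a sultine to a diene. The reactant `CC(=O)[C@H:6]1[CH:9]=[CH:3][CH2:5][O:2][S@:4]1=O` is a ring of six atoms: C6, C9, C3, C5, O2 and S4 in turn. C6 carries one hydrogen besides the acetyl group and is a stereocentre as drawn. C9 and C3 each carry one hydrogen and share the ring's double bond. C5 is a methylene group bonded to O2. S4 is also a stereocentre as drawn and carries a second oxygen, double-bonded and outside the ring. Two molecules stand on the product side. One is `[CH2:5]=[CH:3]/[CH:9]=[CH:6]\C(C)=O`, an open-chain ketone with two carbon-carbon double bonds, ending in a methylene group at C5. The other is `O=[S:4]=[O:2]`, sulfur dioxide, which holds S4, O2 and the outer oxygen. C6-S4 breaks, and C5-O2 breaks. C6-C9 rises to a double bond, drawn cis, with the acetyl group and C3 on one side of it. C3-C5 rises to a double bond. C9-C3 drops to a single bond. O2-S4 rises to a double bond.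

Each reaction energy is taken between the separate, relaxed molecules of the two sides; both levels are run on one set of geometries, from B3LYP-D3(BJ)/def2-SVP; the comparison is of electronic energies in the gas phase. This step's reaction energy is 9.0 kcal/mol at M06-2X/def2-TZVP and 6.5 kcal/mol at ωB97M-V/def2-TZVP; the shift is -2.5 kcal/mol. Within the class, over 326 counted steps, the median shift is -2.0 kcal/mol and eight of ten fall between -2.5 kcal/mol and -1.1 kcal/mol; among those counted, this step lies at the lower end of that span. Given a further step of the class, the reaction energy at ωB97M-V/def2-TZVP is estimated as the one at M06-2X/def2-TZVP less 2.0 kcal/mol, allowing 0.9 kcal/mol (how far the span above reaches from its median); the margin is on the shift between the two levels alone, not on how accurate either level is. On this step: 9.0 kcal/mol less 2.0 kcal/mol gives 7.0 kcal/mol; at ωB97M-V/def2-TZVP the calculation gives 6.5 kcal/mol, 0.5 kcal/mol away, inside the margin.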